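`COC(=O)[N-:5]/[N+:9](C)=[N:8]/C.C[CH:1]=[CH2:3]>>COC(=O)[N:5]1[N:9](C)[N:8](C)[CH2:3][C@@H:1]1C`

`COC(=O)C[N-:5]/[N+:9](C)=[N:8]/C.C[CH:1]=[CH2:3]>>COC(=O)C[N:5]1[N:9](C)[N:8](C)[CH2:3][C@@H:1]1C`

The two reactions shown share their class: either one, taken from left to right as drawn, is a 1,3-dipolar cycloaddition of an azimine to an alkene.

Both reactions share one alkene, propene, and one azimine chain of three nitrogens, N5, N9 and N8, with a methyl group on N9 and another on N8. The left-hand side of each holds two separate molecules: the azimine, with a formal negative charge on N5, a formal positive charge on N9 and a double bond N8-N9, and propene, with its double bond C3-C1 and a methyl group on C1. The right-hand side of each holds one molecule, a neutral five-membered ring of N5, N9, N8, C3 and C1. The new bonds are N8-C3 and N5-C1. N8-N9 drops to a single bond, and so does C3-C1. The one group that is changed stands on N5, an atom whose bonds change, on both sides of the reaction. In the methoxycarbonyl member, the carbonyl carbon of the ester is bonded directly to N5, the negatively charged nitrogen on the left and a ring nitrogen on the right. In the (methoxycarbonyl)methyl member, a methylene carbon is bonded to N5 and carries the ester, and on each side it stands between N5 and the carbonyl carbon.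

One definition serves both members: right-hand side less left-hand side, taken between the separate, relaxed molecules of the two sides; neither kind of energy has structures of its own: structures and harmonic frequencies are those of B3LYP-D3(BJ)/def2-SVP; what is compared throughout is the reaction energy at B3LYP-D3(BJ)/def2-SVP in the gas phase; reaction energies are ranked with their signs, the more negative being the lower, and not ranked at 1.0 kcal/mol or less apart; each free energy is that of ideal gases at 1 atm and 298.15 K; two molecules end as one in both reactions: translation and rotation are given up for vibration, a loss of entropy that the free energy counts and the electronic energy does not. The reaction energies in electronic energy are -40.7 kcal/mol (the methoxycarbonyl member) and -32.5 kcal/mol (the (methoxycarbonyl)methyl member); the methoxycarbonyl member's reaction energy is the lower of the two, by 8.2 kcal/mol. In free energy, -22.3 kcal/mol is computed as the reaction energy of the methoxycarbonyl member, -14.6 kcal/mol as that of the (methoxycarbonyl)methyl member, so that the methoxycarbonyl member lies 7.7 kcal/mol lower. Run the (methoxycarbonyl)methyl member's reaction forwards and the methoxycarbonyl member's backwards, on paper: the energy of that exchange is the (methoxycarbonyl)methyl member's reaction energy less the methoxycarbonyl member's. As the kind of energy changes, the methoxycarbonyl member's reaction energy shifts by +18.4 kcal/mol, the (methoxycarbonyl)methyl member's by +17.9 kcal/mol; the difference was +8.2 kcal/mol and becomes +7.7 kcal/mol: a change of 0.5 kcal/mol. For this class the count runs over 289 pairs, which draw on 214 reactions: signs aside, the median is 19.2 kcal/mol for a reaction energy's shift and 0.6 kcal/mol for a difference's change, and 1.0 kcal/mol bounds the change in eight pairs out of ten; a lower member can be named in electronic energy in 224 pairs: in free energy the same member is lower in 208, the other in none, and the call is too close in 16; this pair was itself counted. On a further pair from this class, take the difference as it stands in electronic energy and use that value in free energy: eight pairs out of ten stay within 1.0 kcal/mol; the lower member stays the lower in 208 of 224 pairs that can be ranked; for a single reaction energy the median shift is 19.2 kcal/mol, two times the difference's 0.6 kcal/mol or more; agreement between the two settings is counted; the accuracy of the harmonic treatment is a separate matter. Held against that rule, this pair's difference changes by 0.5 kcal/mol, within the rule's 1.0 kcal/mol; and the methoxycarbonyl member keeps the lower reaction energy from electronic energy to free energy.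

How often such an estimate holds was counted on some computed cases of the class; for further cases it may hold less often.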